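`O=[N+]([O-])/[CH:3]=[CH:6]/[CH:1]=[CH2:4].O=C(C(F)(F)F)[CH:8]=[CH2:7]>>O=C(C(F)(F)F)[C@@H:8]1[C@@H:3]([N+](=O)[O-])[CH:6]=[CH:1][CH2:4][CH2:7]1`

`C/[CH:3]=[CH:6]/[CH:1]=[CH2:4].O=C(C(F)(F)F)[CH:8]=[CH2:7]>>C[C@H:3]1[CH:6]=[CH:1][CH2:4][CH2:7][C@@H:8]1C(=O)C(F)(F)F`

The two reactions drawn here belong to one class: read from left to right, each is a Diels-Alder reaction.

One group separates the two drawings: the nitro member has a nitro group on C3, and the methyl member has a methyl group on that same carbon. Everything else in the two starting pairs is identical. Each diene is an open chain of four carbons, C3, C6, C1 and C4, with double bonds at C6-C3 and C4-C1 and a methylene end at C4. The partner in both reactions is trifluoromethyl vinyl ketone, with a methylene end at C7 joined by a double bond to C8, and C8 carries the trifluoroacetyl group. In both members two new bonds form, C4-C7 and C3-C8. C7-C8, C6-C3 and C4-C1 each drop to a single bond, and C1-C6 rises to a double bond. No atom leaves either molecule, and no connection between two atoms is lost. The changed group sits directly on a reacting atom: C3 is one end of the diene and one of the two carbons of the new bond C3-C8. Each product is a cyclohexene, a ring of six carbons with its one double bond at C1-C6. In both products C8 holds the trifluoroacetyl group, and the ring neighbour C3 holds the nitro group in the nitro member and the methyl group in the methyl member. Both C3 and C8 are drawn as stereocentres.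

No structure is optimised anew for either level: the geometries are those of B3LYP-D3(BJ)/def2-SVP; both members' barriers are counted from the separated molecules; two barriers that lie 1.0 kcal/mol or less apart count as too close to call; the numbers compared are electronic energies in the gas phase. Each member's transition state is the exo one; the endo paths are not compared here.

The nitro member's barrier stands at 8.4 kcal/mol and the methyl member's at 4.7 kcal/mol at B3LYP-D3(BJ)/def2-SVP: the methyl member has the lower one, by 3.7 kcal/mol.

At B3LYP-D3(BJ)/def2-TZVP one finds a barrier of 13.4 kcal/mol for the nitro member and of 9.0 kcal/mol for the methyl member: the two lie 4.4 kcal/mol apart, and the methyl member has the lower barrier.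

Between B3LYP-D3(BJ)/def2-SVP and B3LYP-D3(BJ)/def2-TZVP the two barriers move by +5.0 kcal/mol (the nitro member) and +4.3 kcal/mol (the methyl member); the gap between the two, counted as the methyl member's barrier less the nitro member's, changes from -3.7 kcal/mol to -4.4 kcal/mol, by 0.7 kcal/mol.

With 3,505 pairs of 3,749 reactions of this class counted, the median size of a barrier's move is 4.1 kcal/mol, that of a gap's move 0.3 kcal/mol; 0.7 kcal/mol or less holds for eight of ten gaps; among the 2,051 pairs with a called gap at B3LYP-D3(BJ)/def2-SVP the order is the same at B3LYP-D3(BJ)/def2-TZVP for 1,809, the other way round for 2 and too close to call for 240; the count holds this pair too.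

With a further pair of the class in view, carry the gap over from B3LYP-D3(BJ)/def2-SVP to B3LYP-D3(BJ)/def2-TZVP unchanged and allow 0.7 kcal/mol, which covers eight cases of ten; a barrier by itself moves by 4.1 kcal/mol in the median, at least twice as far as a gap (0.3 kcal/mol); these numbers are on the change of level alone, not on how true either level is.

With 0.7 kcal/mol, the move of this pair's gap lies within the 0.7 kcal/mol that eight of ten keep; and the order stands: the lower barrier is the methyl member's at B3LYP-D3(BJ)/def2-SVP and at B3LYP-D3(BJ)/def2-TZVP.

How often such an estimate holds was counted on some computed cases of the class; for further cases it may hold less often.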